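Two bonds have to be made and one broken in `FC(F)(F)C[C:8]#[CH:7].C[S:6][OH:3]>>C[S@:6](/[CH:7]=[CH:8]/CC(F)(F)F)=[O:3]`: C8-H3 and C7-S6 form, and O3-H3 breaks. In the alkyne `FC(F)(F)C[C:8]#[CH:7]`, C7 is the terminal carbon and carries its own hydrogen, while C8 is bonded to the methylene group that links it to the trifluoromethyl group. The partner `C[S:6][OH:3]` has a methyl group and O3 on S6, and H3 is bonded to O3. Reading across the arrow, H3 has to pass from O3 to C8, and S6 has to gain C7 as a new neighbour while it keeps both O3 and its methyl group. The link C8-C7 is drawn triple on the left and double on the right, and the sulfur-oxygen link is drawn single on the left and double on the right. In the drawn product, C7 keeps its hydrogen and now carries S6, and C8 carries the former H3 and the methylene group. As drawn, from left to right, this step is a syn addition of a sulfenic acid to an alkyne over five centres, giving the vinyl sulfoxide.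

Two conventions are needed from here on. What follows is electronic energy at B3LYP-D3(BJ)/def2-SVP in the gas phase, with each barrier counted from the complex of the two partners, wherever nothing else is named. By bond order is meant the Wiberg bond order in the IAO basis, by charge the IAO charge.

Look at H3, which has to leave O3 for C8, and at the pair C7 and S6. In the calculation, 24% into the stretch of the path in which the bonds change, the electronic energy at B3LYP-D3(BJ)/def2-SVP in the gas phase stands at 12.0 kcal/mol above the complex of the two partners; C8-H3 is 1.87 Å long (bond order 0.09), C7-S6 is 2.70 Å long (0.13), O3-H3 is 1.00 Å long (0.77).

Where does the transition state lie? The transition state comes at 55% of the stretch of the path in which the bonds change. Judged by how far the bond changes have come at the transition state, 37% on average (under 40% early, over 60% late), the transition state is early; the per cent of the stretch says where it lies on the way, which is another measure.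

How high does the transition state stand? The computed climb comes to a 16.7 kcal/mol barrier at B3LYP-D3(BJ)/def2-SVP in the gas phase, in electronic energy, above the complex of the two partners. Beside it stands an 18.6 kcal/mol barrier at ωB97M-V/def2-TZVP//B3LYP-D3(BJ)/def2-SVP in the gas phase, in electronic energy, above the complex of the two partners.

Do the bonds change together or one after the other? Along the path O3-H3 and C8-H3 change together. Bond by bond, C8-H3 reaches half of its change at 59% of the stretch of the path in which the bonds change, O3-H3 reaches half of its change at 58% of that stretch, and C7-S6 reaches half of its change at 56% of that stretch. The path runs in one stage.

Which bond has come further at the transition state? At the transition state, C8-H3 is less advanced than C7-S6, and at the transition state, C7-S6 is further along than O3-H3.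

Beyond the transition state, H3 and the pair C7 and S6 are again the atoms to look at. In the computed path, 99% into the stretch of the path in which the bonds change, the electronic energy at B3LYP-D3(BJ)/def2-SVP in the gas phase stands at 9.9 kcal/mol below the complex of the two partners; C8-H3 is 1.10 Å long (bond order 0.85), C7-S6 is 1.88 Å long (0.83), O3-H3 is 1.87 Å long (0.06). At 99% of that stretch the path is not yet at its end: the energy there lies 8.0 kcal/mol above the minimum at the product end of the path. The calculation gives a -17.9 kcal/mol reaction energy at B3LYP-D3(BJ)/def2-SVP in the gas phase, in electronic energy, between the minima at the two ends of the path. A basis as small as def2-SVP describes oxidised sulfur poorly. With the geometries unchanged, a better level, ωB97M-V/def2-TZVP, gives this step a reaction energy of -26.3 kcal/mol.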